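In `[CH:8]#[N+:4][S-:6].C1C[CH:3]=[CH:5]C1>>C1C[C@@H:3]2[CH:8]=[N:4][S:6][C@@H:5]2C1`, the groups at the reacting atoms are hydrogens and ring methylene groups. C8 is the terminal carbon of the nitrile sulfide `[CH:8]#[N+:4][S-:6]`; it bears one hydrogen and is triply bonded to N4. N4 stands in the middle of a three-atom chain and carries a formal positive charge, while S6 ends the chain and carries a formal negative charge. The alkene `[CH:5]1=[CH:3]CCC1` is cyclopentene, a ring of five carbons with its double bond between C3 and C5. C3 and C5 each bear one hydrogen and one ring methylene group, and a third methylene group joins those two. The step drawn here, read from left to right, is a 1,3-dipolar cycloaddition of a nitrile sulfide to an alkene. The two ends of the chain, C8 and S6, are the atoms that meet the alkene carbons. C8-C3 forms, joining the carbon end of the chain to C3, and S6-C5 forms, joining the sulfur end to C5. Two bonds form and, as drawn, none breaks. C8-N4, a triple bond in the reactant, is a double bond in the product, and C3-C5, drawn double in the reactant, drops to a single bond. The product `[CH:8]1=[N:4][S:6][C@@H:5]2CCC[C@H:3]12` holds a new five-membered ring of C3, C8, N4, S6 and C5, fused to the carbocycle through C3 and C5. C8 now bears its hydrogen, C3 and a double bond to N4, and S6 links N4 to C5. C3 and C5 are the two fusion carbons, each with one hydrogen, and each is drawn as a defined stereocentre. Electronic energies in the gas phase, barriers from the separated molecules; both levels on geometries from B3LYP-D3(BJ)/def2-SVP. 8.9 kcal/mol at M06-2X/def2-TZVP, 8.1 kcal/mol at ωB97M-V/def2-TZVP: this step's barrier moves by -0.8 kcal/mol between the two. That move has a median of -1.4 kcal/mol in its class (453 steps computed alike) and runs from -2.0 kcal/mol to -0.9 kcal/mol in eight of ten: this step lies over the upper end of that span. Add the class's median to a barrier at M06-2X/def2-TZVP: in eight of ten or more of these steps the sum lay within 0.6 kcal/mol of the barrier at ωB97M-V/def2-TZVP; on a next step of the class allow for as much. On this step itself 8.9 kcal/mol with the median added gives 7.5 kcal/mol, 0.6 kcal/mol from the 8.1 kcal/mol at ωB97M-V/def2-TZVP: within that allowance.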